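`C=CC[N:8]=[N+:1]=[N-:6].C[C:5](C)=[CH2:2]`

The bonds in this reaction change inside a ring of five atoms: N8, N1 and N6 of the azide, then C5 and C2 of the alkene. The whole reaction reads `C=CC[N:8]=[N+:1]=[N-:6].C[C:5](C)=[CH2:2]>>C=CC[N:8]1[N:1]=[N:6][CH2:2][C:5]1(C)C`.

One partner is allyl azide, `C=CC[N:8]=[N+:1]=[N-:6]`. Its chain of three nitrogens runs N8, N1, N6. N8 carries the allyl group through that group's methylene carbon and is drawn with no formal charge. N1, in the middle, carries the formal positive charge. N6, at the end of the chain, carries the formal negative charge and has no substituent. The other end of the allyl group is a carbon-carbon double bond of its own, and it stays outside the ring of reacting atoms.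

The other partner is isobutene, `C[C:5](C)=[CH2:2]`. Its double bond joins C5 and C2. C5 carries two methyl groups and no hydrogen, and C2 is an unsubstituted methylene end.

N8, the nitrogen with the allyl group, bonds to C5, the carbon with the two methyl groups: N8-C5 forms. N6-C2 forms in the same step, joining the unsubstituted nitrogen to the methylene end. N8-N1 drops to a single bond, and C5-C2 drops to a single bond. Every atom of both partners ends up in the one product.

That product is `C=CC[N:8]1[N:1]=[N:6][CH2:2][C:5]1(C)C`, a triazoline: a five-membered ring of three nitrogens and two carbons, with no formal charges. A double bond joins N1 and N6 in the ring. The allyl group stays on N8, which is now a ring nitrogen bonded to N1 and C5 as well. Both methyl groups stay on C5, a ring carbon that holds four single bonds and stands between N8 and C2. C2 is a ring methylene bonded to N6. The double bond of the allyl group comes through as drawn in the azide, on the side chain at N8.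

This reaction's class has a card, which rests on 47 reactions of our own computing; each is, as drawn, a 1,3-dipolar cycloaddition of an azide to an alkene, and has a path that joins its two ends; all of them are computed here along the path that bonds the substituted carbon of the alkene to the substituted nitrogen of the azide, and pair an azide with a 1,1-disubstituted alkene. At ωB97M-V/def2-TZVP//B3LYP-D3(BJ)/def2-SVP in the gas phase, all energies are electronic; a barrier counts from the separated molecules. The card's barriers have a median of 18.1 kcal/mol; eight of ten lie between 16.1 kcal/mol and 21.1 kcal/mol. The card's test on itself: each member is left out in turn and given the median of the others; the mean absolute error is 2.1 kcal/mol, and 57% of the estimates lie within two kcal/mol. The card's estimate for this reaction, made without it, comes to 18.1 kcal/mol. Computed for this reaction itself, the barrier is 21.1 kcal/mol. Among the card's barriers this one lies at the upper edge of the span that holds eight of ten. The estimate missed by 3.0 kcal/mol, too low; that is larger than the card's mean error of 2.1 kcal/mol. At the saddle point, for N8-C5 eight of ten of the card's reactions have 2.15 Å to 2.27 Å, the card estimates 2.20 Å, and the calculation gives 2.20 Å; for N6-C2 eight of ten of the card's reactions have 1.99 Å to 2.12 Å, the card estimates 2.06 Å, and the calculation gives 2.11 Å. The saddle point is early, judged by how far the bond changes have come.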